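The bonds that change in `N#CC[N:4]=[N+:6]=[N-:9].COC(OC)[CH:1]=[CH2:8]>>COC(OC)[C@H:1]1[N:4](CC#N)[N:6]=[N:9][CH2:8]1`: N4-C1 forms, N9-C8 forms, N4-N6 drops to a single bond and C1-C8 drops to a single bond. Nothing breaks outright: every atom joined to a neighbour on the left of the arrow stays joined to it on the right. N6-N9 is drawn as a double bond on both sides of the arrow.

Start from the left side. One partner holds a chain of three nitrogens: N4 carries the cyanomethyl group, N6 in the middle has a formal plus charge, and N9 at the end has a formal minus charge. The other partner is a terminal alkene: C8 is the methylene end, and C1 carries one hydrogen and the dimethoxymethyl group. That makes three atoms from one molecule and two from the other, and each end of the nitrogen chain gets a carbon: N4 goes to C1, N9 goes to C8. The product has a five-membered ring running C1, N4, N6, N9, C8 and back to C1. There is one saddle point between the partners and that ring, and at it the reacting atoms form a ring of five atoms.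

Now read the right side. N4 has three single bonds, to C1, to N6 and to the cyanomethyl group, and neither N6 nor N9 carries a formal charge any more. N6 and N9 are the double-bonded pair of the ring, with N9 tied to C8. C1 now has four different substituents, so it is a stereocentre, and the product is drawn as one hand of it. This orientation puts the two substituents on neighbouring ring atoms, C1 and N4, and leaves C8 as a plain methylene next to N9. The cyano group and the two methoxy groups stand unchanged on both sides.

Each number in a solvent rests on single points at the gas-phase geometries, in electronic energy at B3LYP-D3(BJ)/def2-SVP, and is set against the gas phase; the barrier is counted from the complex of the two partners; up to 0.5 kcal/mol counts as about the same. The calculation gives a barrier of 15.7 kcal/mol in the gas phase for closing this ring. For acetonitrile, the conductor-like model lowers the barrier by 0.1 kcal/mol; SMD lowers it by 1.1 kcal/mol: the first counts as about the same as in the gas phase. For toluene, the conductor-like model leaves the barrier unchanged to the tenth of a kcal/mol; SMD lowers it by 1.1 kcal/mol: the first counts as about the same as in the gas phase. Between the two solvents in the conductor-like model the barrier differs by 0.1 kcal/mol, which counts as about the same. Charges are IAO charges. The labelled atoms are the chain nitrogens N4, N6 and N9 and the alkene carbons C1 and C8, where N4-C1 and N9-C8 form, N4-N6 and C1-C8 drop to single bonds, and N6-N9 is drawn double on both sides. At the transition state the labelled atoms bear 0.27 e less charge, signs aside, than at the reactant end of the path. Take 100 steps computed alike whose labelled atoms bear over 0.10 e less charge, signs aside, at the transition state: acetonitrile in the conductor-like model lowers the barrier in 31 of them, leaves it about the same in 35 and raises it in 34; this step is among the 35 with about the same barrier; in SMD acetonitrile lowers this step's barrier.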